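`CC(=O)/[CH:1]=[N+:8](/C)[O-:2].C[C:5]#[C:4]C(F)F`

The ring to keep in view has five atoms, C1, N8, O2, C5 and C4, and it closes across two molecules. As drawn: `CC(=O)/[CH:1]=[N+:8](/C)[O-:2].C[C:5]#[C:4]C(F)F>>CC(=O)[C@@H:1]1[N:8](C)[O:2][C:5](C)=[C:4]1C(F)F`. On the left, C1 holds an acetyl group and a hydrogen and is double-bonded to N8. N8 carries a methyl group and O2, with a formal plus charge on N8 and a formal minus charge on O2. The other molecule has the triple bond C4-C5, with a methyl group on C5 and a difluoromethyl group on C4. C1 and C4 start in different molecules, and so do O2 and C5. Two bonds form, C1-C4 and O2-C5. C1-N8 drops to a single bond. C4-C5 is drawn double on the right, inside the new ring, with each of its substituents where it was. N8 and O2 stay joined in the ring. The acetyl group stays on C1.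

As drawn, from left to right, this step is a 1,3-dipolar cycloaddition of a nitrone to an alkyne.

The transition state is s-trans: the carbonyl group on C1 has its oxygen on the side of its bond to C1 away from the double bond C1-N8. Left to work out: the height of the barrier and the place of the transition state on the path.

Here the level is B3LYP-D3(BJ)/def2-SVP in the gas phase, energies are told in electronic energy and a barrier is measured from the complex of the two partners, save where something else is named. Bond orders are Wiberg bond orders in the IAO basis.

Watch C1 with C4 and O2 with C5: 1% of the way along the stretch of the path in which the bonds change, the electronic energy at B3LYP-D3(BJ)/def2-SVP in the gas phase lies 7.5 kcal/mol above the complex of the two partners; C1-C4 measures 2.67 Å (bond order 0.05), O2-C5 measures 2.53 Å (0.06).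

Where does the transition state lie? The transition state comes at 43% of the stretch of the path in which the bonds change. How high is that saddle point? The climb comes out as a barrier of 15.7 kcal/mol in electronic energy above the complex of the two partners at B3LYP-D3(BJ)/def2-SVP in the gas phase. Beside it stands a barrier of 16.4 kcal/mol in electronic energy above the complex of the two partners at ωB97M-V/def2-TZVP//B3LYP-D3(BJ)/def2-SVP in the gas phase.

How far have the bond changes come at that saddle point? Judged by how far the bond changes have come at the transition state, 31% on average (under 40% early, over 60% late), the transition state is early; the per cent of the stretch says where it lies on the way, which is another measure. The path runs in one stage.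

Once more C1-C4 and O2-C5, on the other side of the saddle point: 77% of the way along the stretch of the path in which the bonds change, the electronic energy at B3LYP-D3(BJ)/def2-SVP in the gas phase lies 3.4 kcal/mol below the complex of the two partners; C1-C4 measures 1.77 Å (bond order 0.77), O2-C5 measures 1.71 Å (0.76).

The path goes on beyond the point at 77% of that stretch: the energy there is still 37.4 kcal/mol above the minimum at the product end of the path. The step comes with a reaction energy of -40.8 kcal/mol in electronic energy between the minima at the two ends of the path at B3LYP-D3(BJ)/def2-SVP in the gas phase.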